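`C=C/[CH:2]=[CH:1]\[CH:5]=[CH:6]/[CH2:8]c1ccoc1>>C=C[CH2:2]/[CH:1]=[CH:5]\[CH:6]=[CH:8]\c1ccoc1`

`C=C/[CH:2]=[CH:1]\[CH:5]=[CH:6]/[CH2:8]COC(C)=O>>C=C[CH2:2]/[CH:1]=[CH:5]\[CH:6]=[CH:8]\COC(C)=O`

Each of the two reactions drawn here, read from left to right, is a [1,5]-sigmatropic hydrogen shift.

The single change between the two structures is the group on C8: the 3-furyl member carries a furan ring there, bound through a ring carbon that is one atom removed from the oxygen, and the acetoxymethyl member carries a methylene that bears the oxygen of an acetate ester. That furan ring has five atoms, four carbons and one oxygen. The rest of the chain is common to both reactants, each an open-chain conjugated triene: a terminal vinyl group stands on C2, C2 is double-bonded to C1, C1 is singly bonded to C5, C5 is double-bonded to C6, and C6 is singly bonded to C8, a saturated carbon bearing H8. In both reactions H8-C2 forms and H8-C8 breaks. In the same step C8-C6 rises to a double bond, C5-C1 rises to a double bond, C6-C5 drops to a single bond and C1-C2 drops to a single bond. The varied group stands directly on C8, an atom that loses a bond. Each product is a conjugated diene running from C1 to C8, with that group on its C8 end, and C2 is a saturated carbon between the diene and the terminal vinyl group.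

Both members' barriers are counted from the reactant at its lowest located minimum; at 1.0 kcal/mol or less a gap counts as too close to call; no structure is optimised anew in the solvent model: the geometries are the gas-phase ones; the numbers compared are electronic energies at B3LYP-D3(BJ)/def2-SVP.

The 3-furyl member comes to a barrier of 36.4 kcal/mol in the gas phase, the acetoxymethyl member to one of 40.9 kcal/mol, a gap of 4.5 kcal/mol with the 3-furyl member as the lower.

The barriers in a conductor-like polarizable continuum model of acetonitrile are 37.3 kcal/mol for the 3-furyl member and 41.4 kcal/mol for the acetoxymethyl member; the gap is 4.1 kcal/mol, and the lower barrier is the 3-furyl member's.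

From the gas phase to the conductor-like model of acetonitrile the 3-furyl member's barrier moves by +0.9 kcal/mol and the acetoxymethyl member's by +0.5 kcal/mol: the gap (the acetoxymethyl member's barrier less the 3-furyl member's) goes from +4.5 kcal/mol to +4.1 kcal/mol and so moves by 0.4 kcal/mol.

Among 243 counted pairs that 139 reactions of the class form, a barrier's move has a median size of 0.6 kcal/mol, a gap's move one of 0.1 kcal/mol, and eight of ten gaps move by no more than 0.4 kcal/mol; 113 of the pairs have a gap that is called in the gas phase: in the conductor-like model of acetonitrile the order is kept in 105 of these, turned round in none and too close to call in 8; the class's count takes in this pair too.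

When a further pair of the class is taken up, take the gap in the gas phase as the estimate of the gap in the conductor-like model of acetonitrile, usually to within 0.4 kcal/mol; against a gap's 0.1 kcal/mol, a barrier's own median move is 0.6 kcal/mol: twice as much or more; what is counted is what the change of medium does to a pair's gap, not the error of the continuum model.

This pair's gap moves by 0.4 kcal/mol, within the allowance of 0.4 kcal/mol; and the order stands: the lower barrier is the 3-furyl member's in the gas phase and in the conductor-like model of acetonitrile.

How often such an estimate holds was counted on some computed cases of the class; for further cases it may hold less often.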